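How far along its path does the saddle point lie when this nitrile imine adds to propyne, and does the step go with its class?

Let us start with the drawing and read it atom by atom: `COC(=O)[C:4]#[N+:8][N-:7]C.C[C:5]#[CH:1]>>COC(=O)[c:4]1[n:8][n:7](C)[c:5](C)[cH:1]1`. On the left, C4 carries a methyl ester group and is joined by a triple bond to N8, which bears a formal positive charge. N8 is joined to N7, which bears a formal negative charge and a methyl group. So the chain of C4, N8 and N7 has an ester group on one end and a methyl group on the other. The partner is propyne, `[CH:1]#[C:5]C`: C5 carries a methyl group, C1 carries a hydrogen, and C1-C5 is drawn as a triple bond.

The step drawn here, read from left to right, is a 1,3-dipolar cycloaddition of a nitrile imine to an alkyne.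

Now follow the atoms from left to right. Two bonds form. The new bond C4-C1 joins the carbon with the ester group to the alkyne carbon with the hydrogen. The new bond N7-C5 joins the nitrogen with the methyl group to the alkyne carbon with the methyl group. No bond breaks outright: every atom of the chain keeps its old neighbours, and so do C1 and C5.

Go round the ring of the product, `COC(=O)[c:4]1[cH:1][c:5](C)[n:7](C)[n:8]1`, from C4 and you meet N8, N7, C5 and C1, and then C4 again. The ester group stays on C4, whose ring neighbours are N8 and C1. The two methyl groups now stand on neighbouring ring atoms, N7 and C5. C1 keeps its hydrogen and lies between C4 and C5. C4-N8 and C1-C5, both drawn triple on the left, are ring bonds on the right, and the product is drawn with no formal charges. N8-N7 links the same two nitrogens on both sides, now inside the ring.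

For your question, the two bonds to watch are C4-C1 and N7-C5, one at each end of the chain. At the saddle point the reacting atoms C4, N8, N7, C5 and C1 form a ring of five atoms.

Energies are electronic, at B3LYP-D3(BJ)/def2-SVP in the gas phase, counted from the complex of the two partners; how far a bond has come means the share made of its change in Wiberg bond order between the path's two ends. The barrier comes to 8.8 kcal/mol, the reaction energy to -107.7 kcal/mol. The saddle point in numbers: C4-C1 2.26 Å (bond order 0.23) and N7-C5 2.61 Å (bond order 0.13). The 149 steps of its class, computed alike, have a median of 15% for how far the two forming bonds have come at the saddle point, and eight of ten lie between 13% and 17%; here it is 14% on the mean: this step lies at the lower edge of that span, within a point of its end. Cut in two at their median reaction energy, -107.9 kcal/mol, these steps part so: the more downhill half has its saddle points at a median of 14%, the other half at 16%: 2 points apart, the more downhill half the less far along, but step by step the tie is weak (a correlation of +0.44 between reaction energy and progress; under +0.50): in this class the two halves do not part clearly; this step is of the less downhill half. Over 87 classes computed alike the classes' saddle points lie at a median of 27% in the most downhill third of the classes, by their median reaction energies (-107.9 kcal/mol to -31.5 kcal/mol), of 39% in the middle third and of 51% in the third at the uphill end (-9.5 kcal/mol to +39.7 kcal/mol); this step's class, at -107.9 kcal/mol, stands in the first third; for related steps textbooks know this direction, the more downhill the earlier the saddle point, as the Hammond postulate. Eight of ten or more of the steps of this step's class keep within 2 points of its median; allow for as much on a next step of the class.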